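`CC[C@@:4]1([Cl:7])[N:1]=[N:6]1`

The reacting carbon, C4, carries two groups outside its ring: a chlorine, Cl7, and an ethyl group, whose methylene end is bonded straight to C4. The step as drawn is `CC[C@@:4]1([Cl:7])[N:1]=[N:6]1>>CC[C:4][Cl:7].[N:1]#[N:6]`. The step drawn here, read from left to right, is a loss of dinitrogen from a diazirine to a carbene.

The reactant, `CC[C:4]1([Cl:7])[N:1]=[N:6]1`, is a three-membered ring of one carbon and two nitrogens. C4 is the ring carbon. N1 and N6 are the other two ring atoms, joined to each other by a double bond, and each is joined to C4 by a single bond. Neither nitrogen bears a substituent, and C4 bears no hydrogen: its four bonds go to N1, N6, Cl7 and the methylene carbon of the ethyl group. C4 is the one atom that joins the ring to the rest of the molecule. The drawing shows no formal charge on any atom. The two carbons of the ethyl group carry no labels, and none of the bonds in that group changes between the two sides of the drawing.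

Two bonds break in this step, C4-N1 and C4-N6, and the ring is gone. N1-N6 rises to a triple bond, and the two nitrogens form a separate molecule, `N#N`. One molecule on the left gives two on the right. The other product is `CC[C:4][Cl:7]`, a chain of three carbons: methyl, methylene and C4, which now has two neighbours, the methylene carbon and Cl7.

The geometries come from B3LYP-D3(BJ)/def2-SVP; the barriers, electronic energies in the gas phase, count from the reactant at its lowest located minimum. From M06-2X/def2-TZVP to ωB97M-V/def2-TZVP this step's barrier goes from 37.3 kcal/mol to 35.0 kcal/mol: by -2.3 kcal/mol. Eight of ten of the 56 steps of its class computed alike show a move between -2.4 kcal/mol and -1.8 kcal/mol, with a median of -2.1 kcal/mol: this step lies inside that span. A next step of this class computed alike: its barrier at M06-2X/def2-TZVP plus the class's median, give or take 0.3 kcal/mol, is what to expect at ωB97M-V/def2-TZVP: it held in eight of ten or more of these steps. For this step too the sum came within the allowance: 35.2 kcal/mol, 0.2 kcal/mol from its barrier at ωB97M-V/def2-TZVP; with nothing added the two barriers lie 2.3 kcal/mol apart; this step is itself among the 56 steps counted.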